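What can be read off before any calculation? The drawn reaction of the ethyl member is `CC[C:1]#[N+:2][CH2-:4].C1CO[CH:5]=[CH:9]C1>>CC[C:1]1=[N:2][CH2:4][C@H:9]2CCCO[C@@H:5]12`. C1 carries the ethyl group and is joined to N2, and N2 is joined to the methylene end C4. In the partner `[CH:9]1=[CH:5]OCCC1`, a six-membered ring with one oxygen, C5 bears the ring oxygen and C9 bears a ring methylene. Two bonds form, C1-C5 and C4-C9, while C1-N2 drops from a triple to a double bond and C5-C9 drops to a single bond. The other member has a hydrogen on C1 in place of the ethyl group: `C#[N+][CH2-]`. The one change stands directly on an atom that gains a bond.

What should such a change do to the barrier? The forecaster reasoned that the filled orbital of the ring double bond would meet the empty orbital of the chain of C1, N2 and C4. An ethyl group on C1 should push electron density into that chain and weaken this interaction. The forecaster thought that the group would also stabilise the free reactant, and that this stabilisation would have to be given up on the way to the transition state. An ethyl group on C1 would also impede the approach to C5. The forecaster expected the hydrogen member to have the lower barrier, by a clear margin.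

Unless something else is named, barriers are counted from the separated molecules and given in electronic energy, in the gas phase, at ωB97M-V/def2-TZVP//B3LYP-D3(BJ)/def2-SVP. The blind forecast that the hydrogen member would have the lower barrier does not hold: the barrier in electronic energy above the separated molecules at ωB97M-V/def2-TZVP//B3LYP-D3(BJ)/def2-SVP in the gas phase for the hydrogen member, 13.5 kcal/mol, is higher than that for the ethyl member, 12.0 kcal/mol. On the size of the difference, the blind forecast of 2.5 kcal/mol for the gap by which the hydrogen member would lie below the other, both barriers taken in electronic energy above the separated molecules at ωB97M-V/def2-TZVP//B3LYP-D3(BJ)/def2-SVP in the gas phase, came out 4.0 kcal/mol too large. What separates the two members in energy? The barrier in electronic energy above the separated molecules at ωB97M-V/def2-TZVP//B3LYP-D3(BJ)/def2-SVP in the gas phase of the ethyl member lies 1.5 kcal/mol below that of the hydrogen member.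

A sceptic wants to see the transition states next. The group stands on C1. The bond to ask about now is C1-C5: how long is it in each member? C1-C5 at the transition state of the ethyl member, 2.30 Å, is shorter than that bond at the transition state of the hydrogen member, 2.40 Å. And C4-C9, at the other end of the chain? C4-C9 at the transition state of the hydrogen member, 2.38 Å, is shorter than that bond at the transition state of the ethyl member, 2.53 Å. How do the two distances compare within each member? C1-C5 at the transition state of the hydrogen member, 2.40 Å, and C4-C9, 2.38 Å, are about the same. For the other member, C1-C5 at the transition state of the ethyl member, 2.30 Å, is shorter than C4-C9, 2.53 Å.

A distance alone leaves open how far a bond has come, and that question needs a measure. By bond order is meant the Wiberg bond order in the IAO basis, at B3LYP-D3(BJ)/def2-SVP. At the transition state of the hydrogen member, C4-C9 and C1-C5 are about equally far along, and C1-C5 and C4-C9 are about equally far along at the transition state of the ethyl member. The two members are about the same in the share of its change in bond order that C1-C5 has made and the share of its change in bond order that C4-C9 has made, all at the transition state. Where on the path do these saddle points stand? The transition state is early in both members.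

Where does the step end for each member? The reaction energy in electronic energy between the separate, relaxed molecules of the two sides at ωB97M-V/def2-TZVP//B3LYP-D3(BJ)/def2-SVP in the gas phase for the hydrogen member, -70.8 kcal/mol, is higher than that for the ethyl member, -73.5 kcal/mol. What of the barriers from the method that made the geometries? The barrier in electronic energy above the separated molecules at B3LYP-D3(BJ)/def2-SVP in the gas phase for the ethyl member, 8.5 kcal/mol, is lower than that for the hydrogen member, 10.6 kcal/mol.

Does the C4-C9 distance at the transition state go along with the barrier in this pair?

In this pair the lower barrier in electronic energy above the separated molecules at ωB97M-V/def2-TZVP//B3LYP-D3(BJ)/def2-SVP in the gas phase goes with the longer C4-C9 distance at the transition state.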